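Look at the two molecules as drawn before you think of any energy. The first is `Br[c:5]1o[cH:8][cH:3][cH:6]1`, a five-membered ring with one oxygen; C5 carries the bromine and C8 carries a hydrogen, and both stand next to the ring oxygen. The second is `O=C[C:2](Cl)=[CH2:7]`; C2 carries the chlorine and the aldehyde group, and C7 is a methylene end. What has to happen? C5-C7 forms and C8-C2 forms, and the result is `O=C[C@:2]1(Cl)[C@@H:8]2O[C@@:5](Br)([CH:6]=[CH:3]2)[CH2:7]1`, a bicycle with an oxygen bridge. At the transition state the reacting atoms form a ring of six atoms, and its shape is exo, with the aldehyde carbonyl group s-cis to the C2-C7 double bond.

How high would you put the climb from the drawings alone? The forecaster reasoned that the five-membered ring gives up stabilization when it stops being flat and delocalized. It expected the aldehyde group and the chlorine to bring the barrier down somewhat. It thought that the filled surroundings of C2 and the bromine on C5 would push it up again. For the same cause the energy released was expected to stay short of what an open-chain diene would give.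

Now you need a convention: the level is ωB97M-V/def2-TZVP//B3LYP-D3(BJ)/def2-SVP in the gas phase and the energies are given in electronic energy, unless something else is named; a barrier is counted from the separated molecules. For the saddle point the calculation finds a barrier of 17.6 kcal/mol in electronic energy above the separated molecules at ωB97M-V/def2-TZVP//B3LYP-D3(BJ)/def2-SVP in the gas phase. The blind forecast of 22.0 kcal/mol for the barrier in electronic energy above the separated molecules at ωB97M-V/def2-TZVP//B3LYP-D3(BJ)/def2-SVP in the gas phase was 4.4 kcal/mol too high. On the balance of the two sides, the blind forecast of -16.0 kcal/mol for the reaction energy in electronic energy between the separate, relaxed molecules of the two sides at ωB97M-V/def2-TZVP//B3LYP-D3(BJ)/def2-SVP in the gas phase was 0.5 kcal/mol too high, which counts as a hit.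

Is that one number the barrier? It is one of several. Begin with the kind of energy: going from electronic energy to electronic energy with zero-point energy at B3LYP-D3(BJ)/def2-SVP in the gas phase raises the barrier, counted from the separated molecules, by 1.1 kcal/mol. The enthalpy of activation is the difference in heat content between the saddle point and the starting point of the count. Here going from electronic energy to enthalpy at B3LYP-D3(BJ)/def2-SVP in the gas phase moves the barrier, counted from the separated molecules, by 0.6 kcal/mol, which counts as about the same. Next comes the free energy, where going from electronic energy to free energy (harmonic, 1 atm) at B3LYP-D3(BJ)/def2-SVP in the gas phase raises the barrier, counted from the separated molecules, by 14.6 kcal/mol. With the standard state changed you get a barrier of 30.3 kcal/mol in free energy (harmonic, 1 M) above the separated molecules at ωB97M-V/def2-TZVP//B3LYP-D3(BJ)/def2-SVP in the gas phase. Treat the low modes the other way and you read a barrier of 30.7 kcal/mol in free energy (low modes after Grimme, 1 M) above the separated molecules at ωB97M-V/def2-TZVP//B3LYP-D3(BJ)/def2-SVP in the gas phase.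

And from where do you count? The two partners can form a complex, and from it the saddle point has a barrier of 22.8 kcal/mol in electronic energy above the complex of the two partners at ωB97M-V/def2-TZVP//B3LYP-D3(BJ)/def2-SVP in the gas phase. At the level of the geometry, counted from the complex of the two partners the barrier in electronic energy at B3LYP-D3(BJ)/def2-SVP in the gas phase is 7.3 kcal/mol higher than counted from the separated molecules. One caution: in a basis of this size each partner borrows the other's basis functions once the two are close, which lowers the complex and the transition state by a few kcal/mol against the separated molecules (basis-set superposition).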